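How high is the barrier of this step, and what exactly does that number count?

Read the groups off the step as drawn, `NC(=O)[CH:5]=[CH2:3].O=[N+]([O-])c1ccc([C:8](=[O:6])[O:1][OH:2])cc1>>NC(=O)[C@@H:5]1[CH2:3][O:2]1.O=[N+]([O-])c1ccc([C:8]([OH:6])=[O:1])cc1`. The amide group sits on C5, and C3 is the bare methylene end of the double bond C3-C5. On the other molecule the outer peroxy oxygen O2 carries H2 and is joined to O1. O1 sits on the carbonyl carbon C8, which also bears O6 and a ring with a nitro group para to it. As drawn, from left to right, this step is an epoxidation of an alkene by a peracid (the Prilezhaev reaction). Comparing the two sides, C3-O2 and C5-O2 form, O2-O1 and O2-H2 break, and H2-O6 forms.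

The forecaster reasoned that the amide group would withdraw density from the double bond and raise the barrier. It reasoned that the nitro group would make the peracid a stronger electrophile and lower the barrier somewhat. The forecaster expected the net barrier to stand above that of a simple alkene. The forecaster thought that trading the weak oxygen-oxygen bond for two strong carbon-oxygen bonds should make the step strongly exothermic. It expected the lost conjugation between amide and alkene to trim that gain.

Now a convention for the numbers: unless something else is named, barriers are counted from the separated molecules and given in electronic energy, in the gas phase, at ωB97M-V/def2-TZVP//B3LYP-D3(BJ)/def2-SVP. On that footing the calculation gives a barrier of 23.8 kcal/mol at ωB97M-V/def2-TZVP//B3LYP-D3(BJ)/def2-SVP in the gas phase, in electronic energy, above the separated molecules. The blind forecast of 19.0 kcal/mol for the barrier in electronic energy above the separated molecules at ωB97M-V/def2-TZVP//B3LYP-D3(BJ)/def2-SVP in the gas phase proved 4.8 kcal/mol too low.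

That figure is one rung of a ladder, so let us climb it. The next rung is a barrier of 23.8 kcal/mol at ωB97M-V/def2-TZVP//B3LYP-D3(BJ)/def2-SVP in the gas phase, in electronic energy with zero-point energy, above the separated molecules. The enthalpy of activation is the difference in enthalpy between the saddle point and the starting molecules, which adds vibrational and thermal energy to the electronic energy. This saddle point has a barrier of 23.6 kcal/mol at ωB97M-V/def2-TZVP//B3LYP-D3(BJ)/def2-SVP in the gas phase, in enthalpy, above the separated molecules. The ladder continues with a barrier of 35.2 kcal/mol at ωB97M-V/def2-TZVP//B3LYP-D3(BJ)/def2-SVP in the gas phase, in free energy (harmonic, 1 atm), above the separated molecules. A new way of handling the low modes brings a barrier of 37.0 kcal/mol at ωB97M-V/def2-TZVP//B3LYP-D3(BJ)/def2-SVP in the gas phase, in free energy (low modes after Grimme, 1 atm), above the separated molecules. A new standard state instead brings a barrier of 33.3 kcal/mol at ωB97M-V/def2-TZVP//B3LYP-D3(BJ)/def2-SVP in the gas phase, in free energy (harmonic, 1 M), above the separated molecules. With both changes, the last rung is a barrier of 35.1 kcal/mol at ωB97M-V/def2-TZVP//B3LYP-D3(BJ)/def2-SVP in the gas phase, in free energy (low modes after Grimme, 1 M), above the separated molecules.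

Next, the starting point. The path also shows a barrier of 28.9 kcal/mol at ωB97M-V/def2-TZVP//B3LYP-D3(BJ)/def2-SVP in the gas phase, in electronic energy, above the complex of the two partners. Its counterpart on the last rung is a barrier of 28.7 kcal/mol at ωB97M-V/def2-TZVP//B3LYP-D3(BJ)/def2-SVP in the gas phase, in free energy (low modes after Grimme, 1 M), above the complex of the two partners. The gap between the two zeros has its own number. Counted from the complex of the two partners the barrier in electronic energy at B3LYP-D3(BJ)/def2-SVP in the gas phase is 7.9 kcal/mol higher than counted from the separated molecules. One caution: in a basis of this size each partner borrows the other's basis functions once the two are close, which lowers the complex and the transition state by a few kcal/mol against the separated molecules (basis-set superposition).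

Finally, the step leads to `NC(=O)[C@@H]1CO1` and `O=C(O)c1ccc([N+](=O)[O-])cc1`. The step has a reaction energy of -51.5 kcal/mol at ωB97M-V/def2-TZVP//B3LYP-D3(BJ)/def2-SVP in the gas phase, in electronic energy, between the separate, relaxed molecules of the two sides. The blind forecast of -50.0 kcal/mol for the reaction energy in electronic energy between the separate, relaxed molecules of the two sides at ωB97M-V/def2-TZVP//B3LYP-D3(BJ)/def2-SVP in the gas phase proved 1.5 kcal/mol too high, which counts as a hit. The path has a reaction energy of -57.3 kcal/mol at ωB97M-V/def2-TZVP//B3LYP-D3(BJ)/def2-SVP in the gas phase, in electronic energy, between the minima at the two ends of the path. The same path also shows a reaction energy of -58.1 kcal/mol at B3LYP-D3(BJ)/def2-SVP in the gas phase, in electronic energy, between the minima at the two ends of the path.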